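Question: what does the transition state of `C[CH2:1][OH:4].COc1ccccc1[C:8](C)=[O:2]>>C[CH:1]=[O:4].COc1ccccc1[C@@H:8](C)[OH:2]` look like, and how high is its barrier?

The forecaster could see the structures, the bonds that change, the level and the medium; it could see no number of the calculation. As drawn, from left to right, this step is an uncatalysed transfer of two hydrogens from an alcohol to a carbonyl group. Partner A is `C[CH2:1][OH:4]`, which bears C1, O4, H4 and H1, and partner B is `COc1ccccc1[C:8](C)=[O:2]`, which bears O2 and C8. As drawn, H1 moves from C1 to C8 and H4 moves from O4 to O2. H1-C8 and H4-O2 form, and H1-C1 and O4-H4 break. C8-O2 drops to a single bond, and C1-O4 rises to a double bond. C8 carries a methyl group and an aryl ring with an ortho methoxy group, and C1 carries one methyl group.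

The forecaster reasoned that the exchange should be costly with no metal or acid to polarize the carbonyl group. It reasoned that a hydrogen carried between two carbons during loss of the carbonyl pi bond would add to that cost. The forecaster thought that conjugation with the aryl ring should lower the electrophilicity of C8, and it thought that the ortho methoxy group would lower it further. It concluded that these effects would all push the barrier up. The forecaster expected the transfer of H4 between the two oxygens to be nearly symmetric at the transition state, and it expected H1 to sit roughly midway between the two carbons. The forecaster judged that a slightly uphill exchange with a synchronous cyclic character should have a central transition state.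

Take the carbon side. The calculation finds an H1-C8 distance of 1.34 Å at the transition state, beside an H1-C8 distance of 1.11 Å at the product end of the path. The blind forecast of 1.40 Å for H1-C8 at the transition state was 0.06 Å too long, which counts as a hit. On the oxygen side the optimised structure has an H4-O2 distance of 1.17 Å, beside an H4-O2 distance of 0.97 Å at the product end of the path. The blind forecast of 1.22 Å for H4-O2 at the transition state was 0.05 Å too long, which counts as a hit. Of the bonds that break, the saddle point has an H1-C1 distance of 1.32 Å, beside an H1-C1 distance of 1.11 Å at the reactant end of the path. The hydroxyl group shows an O4-H4 distance of 1.21 Å at the transition state, beside an O4-H4 distance of 0.98 Å at the reactant end of the path.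

How far has each bond come? The bond orders are of Wiberg's kind, in the IAO basis and the charges are IAO charges, at B3LYP-D3(BJ)/def2-SVP. H1-C8 stands at 48% of its change in bond order at the transition state, and H4-O2 stands at 53% of its change in bond order. H1-C1 stands at 50% of its change in bond order, and O4-H4 stands at 52% of its change in bond order. The four forming and breaking bonds have made 51% of their change in bond order on average, with a synchronicity of 0.98 at the transition state. The blind forecast that the transition state would be central holds: this is a central transition state. The path has a single stage. The two carbon-oxygen bonds of the saddle point show a C1-O4 bond order of 1.31 at the transition state and a C8-O2 bond order of 1.26. Partner A has given up 0.20 e of charge at the transition state, and partner B has taken up 0.20 e of charge at the transition state.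

That leaves the energy. Here the level is ωB97M-V/def2-TZVP//B3LYP-D3(BJ)/def2-SVP in the gas phase, energies are told in electronic energy with zero-point energy and a barrier is measured from the separated molecules, save where something else is named. Between the two sides the calculation gives a 1.7 kcal/mol reaction energy at ωB97M-V/def2-TZVP//B3LYP-D3(BJ)/def2-SVP in the gas phase, in electronic energy with zero-point energy, between the separate, relaxed molecules of the two sides. The cost of reaching the saddle point splits between the partners: the electronic distortion energy of partner A at B3LYP-D3(BJ)/def2-SVP in the gas phase, 49.1 kcal/mol, is larger than that of partner B, 16.9 kcal/mol. The 49.1 kcal/mol of electronic energy to distort partner A, the 16.9 kcal/mol of electronic energy to distort partner B and the electronic interaction energy of -45.3 kcal/mol between them add up to the barrier of 20.7 kcal/mol in electronic energy above the separated molecules at B3LYP-D3(BJ)/def2-SVP in the gas phase. At B3LYP-D3(BJ)/def2-SVP, in electronic energy, the SMD (solvation model based on density) continuum model of acetonitrile in place of the gas phase raises the barrier, counted from the separated molecules, by 2.0 kcal/mol. For the barrier itself, on the geometries optimised at B3LYP-D3(BJ)/def2-SVP, the saddle point's and those of the minima on both sides, the barrier in electronic energy with zero-point energy above the separated molecules in the gas phase comes to 17.3 kcal/mol at B3LYP-D3(BJ)/def2-SVP, 15.0 kcal/mol at PBE0-D3(BJ)/def2-SVP, 18.5 kcal/mol at PBE0-D3(BJ)/def2-TZVP, 24.0 kcal/mol at ωB97X-D/6-311+G(d,p) and 24.8 kcal/mol at ωB97M-V/def2-TZVP. The blind forecast of 42.0 kcal/mol for the barrier in electronic energy with zero-point energy above the separated molecules at ωB97M-V/def2-TZVP//B3LYP-D3(BJ)/def2-SVP in the gas phase was 17.2 kcal/mol too high.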